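In `O=[C:1]1[CH2:5][CH2:2][C@@H:4]1c1ccccn1>>O=[C:1]=[CH2:5].c1ccc([CH:4]=[CH2:2])nc1`, C5-C2 and C4-C1 are the two bonds that have to break, and C5-C1 and C2-C4 are the two that stay and have to rise to double bonds. The step drawn here, read from left to right, is a [2+2] cycloreversion of a cyclobutanone to a ketene and an alkene. What are you looking at on the left? The reactant `O=[C:1]1[CH2:5][CH2:2][C@@H:4]1c1ccccn1` is a four-membered ring of carbon atoms, and you walk round it as C1, C5, C2, C4 and back to C1. C1 is the carbonyl carbon: it carries an oxygen outside the ring by a double bond and has no hydrogen. C5 and C2 are methylene carbons, each with two hydrogens. C4 bears one hydrogen and a pyridine ring, joined through the ring carbon next to the nitrogen, and it is the one stereocentre drawn. Where do the two breaking bonds lie? Opposite each other in the ring: C5-C2 joins the two methylene carbons, and C4-C1 joins the carbonyl carbon to the substituted carbon. Cut both and you have two fragments of two carbons each, C1 with C5 and C2 with C4. What is new on the right? C5-C1 rises to a double bond in `[CH2:5]=[C:1]=O`, where C1 now has only the oxygen and C5 as neighbours. C2-C4 rises to a double bond in `[CH2:2]=[CH:4]c1ccccn1`, where C2 is a methylene end and C4, with its hydrogen and the pyridine ring, is a stereocentre no longer. Gas phase, electronic energies, barriers from the reactant at its lowest located minimum; the geometries come from B3LYP-D3(BJ)/def2-SVP. This step's barrier is 48.6 kcal/mol at B3LYP-D3(BJ)/def2-SVP and 45.0 kcal/mol at B3LYP-D3(BJ)/def2-TZVP: it moves by -3.6 kcal/mol. Its class, 41 steps computed alike, has a median of -3.5 kcal/mol for that change, with eight of ten from -4.3 kcal/mol to -2.9 kcal/mol: this step lies inside that span. A next step of this class computed alike: its barrier at B3LYP-D3(BJ)/def2-SVP plus the class's median, give or take 0.8 kcal/mol, is what to expect at B3LYP-D3(BJ)/def2-TZVP: it held in eight of ten or more of these steps. For this step the sum is 45.1 kcal/mol and the barrier at B3LYP-D3(BJ)/def2-TZVP 45.0 kcal/mol: 0.1 kcal/mol apart, within the allowance.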